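`CC(C)[C:4]([O:3][CH2:9][CH:2]=[CH2:5])=[CH2:7]`

Let us start with the bonds. C7-C5 forms and O3-C9 breaks. Those are the only two places where the drawn connectivity changes, and you can find them in the labelled reaction `CC(C)[C:4]([O:3][CH2:9][CH:2]=[CH2:5])=[CH2:7]>>CC(C)[C:4](=[O:3])[CH2:7][CH2:5][CH:2]=[CH2:9]`.

Now read the reactant, `CC(C)[C:4]([O:3][CH2:9][CH:2]=[CH2:5])=[CH2:7]`, with me. O3 sits in the middle. On one side it holds C4, which carries the isopropyl group and a double bond to the methylene C7. On the other side it holds the methylene C9, which is joined to C2, and C2 has a double bond to the terminal carbon C5. So you have a chain of six atoms running C7, C4, O3, C9, C2, C5, and the two ends of that chain are the atoms that must meet.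

What happens to the other four bonds in between? C4-O3 rises to a double bond, and you see it as the ketone carbonyl of the product `CC(C)[C:4](=[O:3])[CH2:7][CH2:5][CH:2]=[CH2:9]`. C9-C2 rises to a double bond as well. C7-C4 drops to a single bond, and C2-C5 drops to a single bond. In the calculation the reacting atoms form a ring of six atoms at the transition state, in a boat shape.

That leaves you with three questions. Where on the path does the transition state lie? Do the forming and breaking bonds change together or one after the other? And how high is the barrier?

Two conventions, and then we walk. For the bonds, bond orders are Wiberg bond orders in the IAO basis. For the energies, barriers are counted from the minimum at the reactant end of the path; unless something else is named they are given in electronic energy, in the gas phase, at B3LYP-D3(BJ)/def2-SVP.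

Go to the top of the path and look at both distances at once, the gap between the two carbons and the stretched bond at oxygen: at 42% of the stretch of the path in which the bonds change the electronic energy at B3LYP-D3(BJ)/def2-SVP in the gas phase is 30.4 kcal/mol above the minimum at the reactant end of the path, with C7-C5 at 2.39 Å (bond order 0.31), O3-C9 at 1.95 Å (0.41). Where is the transition state? Right here, for the transition state lies at 42% of the stretch of the path in which the bonds change.

How high is that? The calculation gives a 30.4 kcal/mol barrier in electronic energy above the minimum at the reactant end of the path at B3LYP-D3(BJ)/def2-SVP in the gas phase. On the same geometry, the second level gives a 36.2 kcal/mol barrier in electronic energy above the minimum at the reactant end of the path at ωB97M-V/def2-TZVP//B3LYP-D3(BJ)/def2-SVP in the gas phase.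

Now move on toward the product end and keep your eye on the same two distances. What do the carbon-carbon contact and the oxygen-carbon contact look like on the far side of the top? There, at 75% of the stretch of the path in which the bonds change the electronic energy at B3LYP-D3(BJ)/def2-SVP in the gas phase is 16.9 kcal/mol above the minimum at the reactant end of the path, with C7-C5 at 1.99 Å (bond order 0.75), O3-C9 at 2.24 Å (0.10).

One question is still open, the one about sequence. Do the two bonds change together? For each bond you can ask where it passes its midpoint, and the answers are that O3-C9 is half changed at 37% of the stretch of the path in which the bonds change and that C7-C5 is half changed at 55% of that stretch. As for the sequence itself, along the path C7-C5 lags behind O3-C9.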